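Which bonds change in the step `[cH:9]1[cH:8][n:7][n:5][cH:3][n:11]1.CC[C:1](C)=[CH2:2]>>CC[C@@:1]1(C)[C@H:8]2[CH:9]=[N:11][C@H:3]([N:5]=[N:7]2)[CH2:2]1`, and how far does the barrier of its one saddle point differ across the settings computed?

Two bonds have to be made, C8-C1 and C3-C2, and none has to be broken outright: every other change in the step is a change of bond order. The alkene `[CH2:2]=[C:1](C)CC` supplies C1 and C2: C1 carries the methyl and the ethyl group, and C2 is the methylene end. The triazine `[cH:9]1[cH:8][n:7][n:5][cH:3][n:11]1` is a ring of six atoms, three carbons and three nitrogens, and read round it runs C9, C8, N7, N5, C3, N11, back to C9. C3 stands between N5 and N11, and C8 stands between C9 and N7. Going from C3 to C8 one passes N5 and N7 on one side and N11 and C9 on the other, and these two carbons, each with its hydrogen, are the ring's points of attachment. The methylene end C2 bonds to C3 and the substituted end C1 bonds to C8.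

The ring bonds rearrange to match. C8-N7, N5-C3, C9-C8 and C3-N11 each drop to a single bond, and N7-N5 and C9-N11 each rise to a double bond. C1-C2, the double bond of the alkene, drops to a single bond. The product `CC[C@:1]1(C)[CH2:2][C@@H:3]2[N:11]=[CH:9][C@H:8]1[N:7]=[N:5]2` then has C3 and C8 as bridgeheads joined by three bridges of two atoms each. One bridge is N5 and N7, one is N11 and C9, and one is C2 and C1. C3 and C8 end up with four single bonds each, and C1 is bonded to four carbons.

Energies are electronic, at B3LYP-D3(BJ)/def2-SVP; the barrier is counted from the complex of the two partners; each number in a solvent rests on single points at the gas-phase geometries and is set against the gas phase; 0.5 kcal/mol or less counts as about the same. For this saddle point the calculation finds a barrier of 22.2 kcal/mol in the gas phase. With the conductor-like model, acetonitrile lowers the barrier by 1.1 kcal/mol; toluene lowers it by 0.6 kcal/mol. With SMD, acetonitrile lowers the barrier by 0.1 kcal/mol; toluene raises it by 0.8 kcal/mol: the first counts as about the same as in the gas phase. The two continuum models part most for toluene: SMD gives a barrier 1.4 kcal/mol higher than the conductor-like model. Charges are IAO charges. The labelled atoms are C1 and C2 of the alkene and C3, N5, N7, C8, C9 and N11 of the triazine ring: C8-C1 and C3-C2 form, N7-N5 and C9-N11 each rise to a double bond, and C8-N7, N5-C3, C1-C2, C9-C8 and C3-N11 each drop to a single bond. The labelled atoms bear about as much charge, whatever its sign, at the transition state as at the reactant end of the path. Of every 100 steps computed alike whose labelled atoms bear about as much charge, signs aside, at the transition state, acetonitrile in the conductor-like model lowers the barrier in 48, leaves it about the same in 35 and raises it in 17: this step is one of the 48 with the lower barrier; in SMD acetonitrile leaves this step's barrier about the same.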